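In `[H]/[C-:8]=[N+:3]1/NC[CH2:5]1>>C1N[N:3]=[CH:8][CH2:5]1`, the bond C5-C8 has to be made and the bond C5-N3 has to be broken: how much does the barrier of this step differ between two kinds of calculation, where does the step stand among its class, and what should I allow for on a next step of that class?

A class here gathers steps in which the same bonds change; in this step a carbon-carbon bond forms and a carbon-nitrogen bond breaks; its fellow members are steps that start from one molecule, from a public data set, recomputed here. Of a structure only the changing bonds, and which of them have an atom in common, decide on membership; 10 non-hydrogen atoms is the largest member's size.

Start with the reactant, `[H]/[C-:8]=[N+:3]1\[CH2:5]CN1`. It is a four-membered ring of N3, another nitrogen that carries one hydrogen, an unlabelled methylene carbon and the methylene carbon C5, with the two nitrogens bonded to each other. N3 bears the formal positive charge and holds three neighbours: C5 and the other nitrogen in the ring, and C8 outside it. C8 is joined to N3 by a double bond, carries one hydrogen and bears the formal negative charge; the molecule as a whole is neutral. The product, `[CH:8]1=[N:3]NC[CH2:5]1`, is a five-membered ring with C8 as its new member. C5 now bears C8 in place of N3, C8 has one hydrogen and a double bond to N3, and the formal charges on N3 and C8 are gone.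

Electronic energies in the gas phase, barriers from the minimum at the reactant end of the path; both levels on geometries from B3LYP-D3(BJ)/def2-SVP. This step's barrier is 50.5 kcal/mol at B3LYP-D3(BJ)/def2-SVP and 44.3 kcal/mol at ωB97M-V/def2-TZVP: it moves by -6.2 kcal/mol. The 155 steps of its class computed alike show +0.3 kcal/mol in the median for that change, eight of ten between -5.1 kcal/mol and +6.3 kcal/mol: this step lies under the lower end of that span. The class's median move is small, +0.3 kcal/mol, so it is the allowance that counts; the barrier at ωB97M-V/def2-TZVP of a next step computed alike is estimated by its barrier at B3LYP-D3(BJ)/def2-SVP with the class's median added, give or take 6.0 kcal/mol: the sum lay that near in eight of ten or more of the steps counted. 6.2 kcal/mol is this step's miss with nothing added, 6.5 kcal/mol its miss with the median added (50.5 kcal/mol gives 50.8 kcal/mol, against 44.3 kcal/mol at ωB97M-V/def2-TZVP); the second is outside the allowance; here the barrier at B3LYP-D3(BJ)/def2-SVP taken as it is lies nearer than the sum. This step is one of the 155 steps counted.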